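As drawn in `C[S:1][O:4][CH2:8][C:5]#[C:7]c1c(F)c(F)c(F)c(F)c1F>>C[S@@:1](=[O:4])[C:7](c1c(F)c(F)c(F)c(F)c1F)=[C:5]=[CH2:8]`, the left-hand molecule carries a methyl group on sulfur S1, and the other neighbour of S1 is O4. O4 is attached to the methylene carbon C8, and C8 stands on C5, one end of the carbon-carbon triple bond C7-C5. The other end of that triple bond, C7, bears a pentafluorophenyl group: a six-membered carbon ring with fluorine on each of its five remaining positions, two of those fluorines standing on the ring carbons next to the one bonded to C7. The step drawn here, read from left to right, is a [2,3]-sigmatropic rearrangement of a propargylic sulfenate to an allenyl sulfoxide. The reacting atoms make up the chain S1, O4, C8, C5, C7, while the methyl group stays on S1 and the fluorinated ring stays on C7. One bond forms and one breaks: C7-S1 forms, joining the two ends of that chain, and C8-O4 breaks. C5-C8, a single bond in the reactant, rises to a double bond, and O4-S1, also drawn single on the left, rises to a double bond. The triple bond C7-C5 becomes a double bond. At the saddle point the atoms S1, O4, C8, C5 and C7 form a ring of five atoms. In the product, S1 bears the methyl group, O4 and C7, and is drawn with a defined configuration; O4 has lost its carbon neighbour; C7 bears S1 and the fluorinated ring; and C8 is a terminal methylene carbon of the allene. Both barriers are electronic energies in the gas phase, counted from the reactant at its lowest located minimum, on geometries from B3LYP-D3(BJ)/def2-SVP. From B3LYP/def2-SVP to B3LYP-D3(BJ)/def2-SVP this step's barrier goes from 26.1 kcal/mol to 22.6 kcal/mol: by -3.5 kcal/mol. In its class, 42 steps computed alike, the same change comes to -2.3 kcal/mol in the median and to between -4.0 kcal/mol and -0.5 kcal/mol in eight of ten: this step lies inside that span. A next step of this class computed alike: its barrier at B3LYP/def2-SVP plus the class's median, give or take 1.8 kcal/mol, is what to expect at B3LYP-D3(BJ)/def2-SVP: it held in eight of ten or more of these steps. For this step the sum is 23.8 kcal/mol and the barrier at B3LYP-D3(BJ)/def2-SVP 22.6 kcal/mol: 1.2 kcal/mol apart, within the allowance; taken as it is, the barrier at B3LYP/def2-SVP misses that at B3LYP-D3(BJ)/def2-SVP by 3.5 kcal/mol; this step is itself among the 42 steps counted.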